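Start with the groups on the reacting atoms, as drawn in `C/[N:9]=[N+:6](\C)[N-:2]C.CC(=O)[C:7]#[CH:3]>>CC(=O)[C:7]1=[CH:3][N:9](C)[N:6](C)[N:2]1C`: a methyl group on each of N9, N6 and N2, an acetyl group on C7, and a single hydrogen on C3. As drawn, from left to right, this step is a 1,3-dipolar cycloaddition of an azimine to an alkyne.

What is each molecule? The azimine `C/[N:9]=[N+:6](\C)[N-:2]C` is an open chain of three nitrogens, N9, N6 and N2. You can read three things off the drawing: a double bond between N9 and N6, a formal plus charge on the middle atom N6, and a formal minus charge on N2. Which atoms take up new partners? The two ends of the chain, N9 and N2. Now look at the alkyne `[CH:3]#[C:7]C(C)=O`, a ketone with four carbons. C7 and C3 share the triple bond, C3 is the terminal carbon that carries the hydrogen, and C7 is joined to the carbonyl carbon of the acetyl group.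

Which bonds change? Two bonds form. N9-C3 forms, linking the double-bonded end of the chain to the hydrogen-bearing carbon of the alkyne. N2-C7 forms, linking the end drawn with the minus charge to the acetyl-bearing carbon. Follow the labels with care here, because that pairing is what the drawing fixes. Meanwhile N9-N6 drops to a single bond, and C3-C7 drops to a double bond.

And what is new in the product `CC(=O)[C:7]1=[CH:3][N:9](C)[N:6](C)[N:2]1C`? You now have a five-membered ring of N2, N6, N9, C3 and C7, with three nitrogens in a row, each bearing its methyl group, and a double bond between C3 and C7. C7 bears the acetyl group, C3 bears its hydrogen, and the whole molecule is drawn neutral.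

In this class two molecules meet at the saddle point; level, geometries and harmonic frequencies: B3LYP-D3(BJ)/def2-SVP, gas phase; both barriers count from the separated molecules. The energy that vibrations keep at absolute zero, the zero-point energy, differs between starting point and saddle point: that difference is added. 3.8 kcal/mol in electronic energy, 5.0 kcal/mol with zero-point energy: a correction of +1.2 kcal/mol. 338 reactions of the class are counted: their median correction is +1.0 kcal/mol, and four of five run from +0.7 kcal/mol to +1.3 kcal/mol. What to try on a further reaction of the class: add 1.0 kcal/mol, allow a margin of 0.3 kcal/mol; at least four cases in five stayed inside that. Here: 3.8 kcal/mol plus 1.0 kcal/mol makes 4.8 kcal/mol, against 5.0 kcal/mol computed: 0.2 kcal/mol apart, inside the margin.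

How often such an estimate holds was counted on some computed cases of the class; for further cases it may hold less often.

On the same geometries the more reliable ωB97M-V/def2-TZVP gives this step an electronic barrier of 11.0 kcal/mol.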